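`C/[CH:1]=[CH:4]/[C:2](=[O:8])[O:9]N`

Student: How much does the barrier of this step depend on the level at which it is evaluated?

Tutor: Start with the bonds. C1-O9 forms and C2-O9 breaks. That is all the drawn structures ask for in the way of made and broken bonds, so let us read them slowly. In the reactant `C/[CH:1]=[CH:4]/[C:2](=[O:8])[O:9]N` the oxygen O9 carries the amino group and is attached to the carbonyl carbon C2. C2 is joined to C4, and C4 to C1, the alkene carbon that bears the methyl group. In the product `C[C@@H:1]([O:9]N)[CH:4]=[C:2]=[O:8]` the same oxygen, still carrying its amino group, sits on C1. The shift of O9 takes the drawn double bonds along. C4-C1 drops to a single bond. C2-C4 rises to a double bond. The carbonyl oxygen O8 stays on C2, so C4, C2 and O8 become a chain of two double bonds that share C2.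

At the saddle point the reacting atoms form a ring of four atoms. This saddle point and the minima on both sides of it were optimised at B3LYP-D3(BJ)/def2-SVP in the gas phase. The other levels are single points on those geometries.

Now your question splits into parts. How high is the climb at the level of the geometries? What do the other levels give for the same climb? How does the energy of the product end come out at each level? Which way, and by how much, does each change of level move the barrier?

A convention comes before any number: energies are given in electronic energy at B3LYP-D3(BJ)/def2-SVP in the gas phase, unless something else is named, and a barrier is counted from the minimum at the reactant end of the path.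

For the barriers, on the geometries optimised at B3LYP-D3(BJ)/def2-SVP, the saddle point's and those of the minima on both sides, the barrier in electronic energy above the minimum at the reactant end of the path in the gas phase comes to 57.3 kcal/mol at B3LYP/def2-SVP, 61.5 kcal/mol at M06-2X/def2-TZVP and 56.6 kcal/mol at B3LYP-D3(BJ)/def2-SVP.

Next come the reaction energies, in the order of the functionals. At the level of the geometries the calculation gives a reaction energy of 24.7 kcal/mol in electronic energy between the minima at the two ends of the path at B3LYP-D3(BJ)/def2-SVP in the gas phase. The same functional taken by itself gives a reaction energy of 25.4 kcal/mol in electronic energy between the minima at the two ends of the path at B3LYP/def2-SVP//B3LYP-D3(BJ)/def2-SVP in the gas phase. The remaining functional gives a reaction energy of 22.1 kcal/mol in electronic energy between the minima at the two ends of the path at M06-2X/def2-TZVP//B3LYP-D3(BJ)/def2-SVP in the gas phase.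

Now the shifts of the barrier, in the same order. According to the calculation, going from B3LYP-D3(BJ)/def2-SVP to B3LYP/def2-SVP//B3LYP-D3(BJ)/def2-SVP, in electronic energy in the gas phase, moves the barrier, counted from the minimum at the reactant end of the path, by 0.7 kcal/mol, which counts as about the same. For the other functional, going from B3LYP-D3(BJ)/def2-SVP to M06-2X/def2-TZVP//B3LYP-D3(BJ)/def2-SVP, in electronic energy in the gas phase, raises the barrier, counted from the minimum at the reactant end of the path, by 4.8 kcal/mol.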